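Starting from `C=C[C@H](SC#N)c1ccc([N+](=O)[O-])cc1` and its mirror image, which alkene does the shift of the thiocyanate group reach across the lower barrier, and by what margin?

With labels, the reactant reads `O=[N+]([O-])c1ccc([C@H:8]([CH:6]=[CH2:3])[S:7][C:5]#[N:9])cc1`. C8 carries four different groups: a hydrogen, a phenyl ring with a nitro group para to C8, S7 of the thiocyanate group, and a vinyl group. C6 is the inner carbon of that vinyl group and C3 is its methylene end. S7 is bonded to C5, and C5 is joined to the terminal atom N9 by a triple bond. No bond of the ring or of the nitro group changes in the step.

The step as drawn is `O=[N+]([O-])c1ccc([C@H:8]([CH:6]=[CH2:3])[S:7][C:5]#[N:9])cc1>>O=[N+]([O-])c1ccc(/[CH:8]=[CH:6]\[CH2:3][N:9]=[C:5]=[S:7])cc1`. N9-C3 forms and S7-C8 breaks. C5-S7 rises to a double bond, C8-C6 rises to a double bond, C5-N9 drops to a double bond, and C6-C3 drops to a single bond. The atoms N9, C5, S7, C8, C6 and C3 make up a ring of six atoms at the transition state. C5 stays bonded to both S7 and N9, so the group moves as a unit from C8 to C3 and arrives there through its nitrogen end. C8 is a stereocentre in the reactant and an alkene carbon in the product.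

The new alkene is where the fork lies. The two paths make and break the same bonds and go by the names of their products: the Z-alkene path ends in `O=[N+]([O-])c1ccc(/[CH:8]=[CH:6]\[CH2:3][N:9]=[C:5]=[S:7])cc1`, and the E-alkene path, drawn from `[CH2:3]=[CH:6][C@@H:8]([S:7][C:5]#[N:9])c1ccc([N+](=O)[O-])cc1`, ends in `O=[N+]([O-])c1ccc(/[CH:8]=[CH:6]/[CH2:3][N:9]=[C:5]=[S:7])cc1`. The reactants drawn for the two paths are mirror images, and either enantiomer can take either path. In the Z-alkene, the ring on C8 and the methylene group C3 stand on the same side of C8-C6; in the E-alkene, they stand on opposite sides.

The forecaster pictured a chair-like ring with the aryl group pseudo-equatorial on the way to the E-alkene and pseudo-axial on the way to the Z-alkene. It reasoned that the aryl group on the way to the Z-alkene would be tucked under the forming ring against the migrating thiocyanate fragment. The forecaster expected further contact between the aryl ring and the hydrogens on C3 for the Z geometry alone. It thought that the aryl group could lie closer to coplanar with the developing alkene on the way to the E-alkene. The forecaster expected that the E-alkene path would have the lower barrier and judged the gap between the two from these effects.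

The setting, unless another is named: electronic energy, ωB97M-V/def2-TZVP//B3LYP-D3(BJ)/def2-SVP, the gas phase; a barrier is measured from the reactant at its lowest located minimum. The blind forecast that the E-alkene path would have the lower barrier holds: the barrier in electronic energy above the reactant at its lowest located minimum at ωB97M-V/def2-TZVP//B3LYP-D3(BJ)/def2-SVP in the gas phase on the E-alkene path, 22.4 kcal/mol, is lower than that on the Z-alkene path, 25.7 kcal/mol. The margin: the blind forecast of 2.5 kcal/mol for the gap by which the E-alkene path would lie below the other, both barriers taken in electronic energy above the reactant at its lowest located minimum at ωB97M-V/def2-TZVP//B3LYP-D3(BJ)/def2-SVP in the gas phase, came out 0.8 kcal/mol too small, which counts as a hit. Between the two saddle points, the barrier in electronic energy above the reactant at its lowest located minimum at ωB97M-V/def2-TZVP//B3LYP-D3(BJ)/def2-SVP in the gas phase of the Z-alkene path lies 3.3 kcal/mol above that of the E-alkene path. The E-alkene path is favoured over the Z-alkene path, of the paths computed.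

How far have the bonds moved at the two saddle points? The bond orders are of Wiberg's kind, in the IAO basis and the charges are IAO charges, at B3LYP-D3(BJ)/def2-SVP. The transition state is central in both paths. Each saddle point allows S7-C8 to be set against N9-C3. S7-C8 is further along than N9-C3 at the E-alkene transition state, and at the Z-alkene transition state, N9-C3 is less advanced than S7-C8. Set side by side, the two paths are about the same in the share of its change in bond order that N9-C3 has made, the share of its change in bond order that S7-C8 has made, the charge on N9, the charge on S7, the charge on C8 and the charge on C3, all at the transition state.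

The two products come next: the reaction energy in electronic energy between the reactant and the product, each at its lowest located minimum at ωB97M-V/def2-TZVP//B3LYP-D3(BJ)/def2-SVP in the gas phase on the Z-alkene path, -6.1 kcal/mol, is higher than that on the E-alkene path, -8.9 kcal/mol. A second set of electronic energies closes the comparison: the barrier in electronic energy above the reactant at its lowest located minimum at B3LYP-D3(BJ)/def2-SVP in the gas phase on the E-alkene path, 12.3 kcal/mol, is lower than that on the Z-alkene path, 15.4 kcal/mol.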